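A forecaster's first thought on seeing the structures would go to the bicyclic ring system on the left of the arrow and to the small molecule on the right. The step as drawn is `N#Cc1ccc([C:7]2=[CH:3][C@H:4]3O[C@@H:9]2[CH:5]=[CH:1]3)cc1>>N#Cc1ccc(-[c:7]2[cH:3][cH:4]o[cH:9]2)cc1.[CH:1]#[CH:5]`. The step drawn here, read from left to right, is a retro-Diels-Alder loss of an alkyne from a 7-oxanorbornadiene to a furan.

The drawing can be read atom by atom. The reactant has two bridgeheads, C4 and C9. An oxygen atom links them, and so do two carbon bridges: one runs through C3 and C7, the other through C1 and C5. C7 and C3 share a double bond, and so do C5 and C1. C7 also carries a phenyl ring with a cyano group in the para position. The two bonds that break are C4-C1 and C9-C5. C1 and C5 leave as acetylene, and the oxygen bridge remains in the five-membered ring of the furan. In that furan C3-C7 drops to a single bond, while C4-C3 and C7-C9 each rise to a double bond. In the departing molecule C5-C1 rises to a triple bond.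

The forecaster reasoned that both bonds would break in a single event. It expected the new furan ring to be the main reward for that event. The aryl group stands on C7, right next to the bridgehead C9. The forecaster argued that the ring system taking shape around C9 would draw extra stabilisation from this aryl group. It reasoned that the cyano group should help to spread the electron density building up on the diene fragment. From this the forecaster inferred that C9-C5 should run slightly ahead of C4-C1 and be somewhat longer at the transition state. The two lengths were still expected to stay close to each other. The forecaster reasoned that the bonds would have to stretch a long way before the new ring could be felt, and it thought that the cyclic array of electrons should still hold the fragments together. For the barrier, the forecaster assumed a bare oxanorbornadiene losing acetylene as its reference. It judged that the aryl conjugation and the cyano group should take a small amount off that reference. The forecaster concluded that the transition state should be central. It reasoned that the stretching of the bonds would balance a strongly exergonic outcome.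

Now to the calculation. The optimised saddle point has a single imaginary frequency of 556i cm-1. Along the path the bonds change in one stage. C4-C1 makes up 43% of the stretching of the two breaking bonds in the imaginary mode, and C9-C5 makes up 57% of the stretching of the two breaking bonds in the imaginary mode.

Bond lengths come next. For C4-C1 the computed path has a C4-C1 distance of 1.55 Å at the reactant end of the path and a C4-C1 distance of 2.24 Å at the transition state. The forecast of 2.17 Å for C4-C1 was 0.07 Å too short, which counts as a hit. The other breaking bond, C9-C5, shows a C9-C5 distance of 1.55 Å at the reactant end of the path and a C9-C5 distance of 2.09 Å at the transition state. The forecast of 2.24 Å for C9-C5 was 0.15 Å too long, which counts as a hit. Side by side, C4-C1 at the transition state, 2.24 Å, is longer than C9-C5, 2.09 Å. The forecast that C9-C5 would run ahead and be the longer bond does not hold.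

The electronic side of the same structure needs a definition: the bond orders are of Wiberg's kind, in the IAO basis and the charges are IAO charges, at B3LYP-D3(BJ)/def2-SVP. The two bridge bonds carry a C4-C1 bond order of 0.36 at the transition state and a C9-C5 bond order of 0.42. Around the ring that becomes the furan, the structure has a C4-C3 bond order of 1.34, a C7-C9 bond order of 1.24 and a C3-C7 bond order of 1.46. The bond between the departing carbons stands at a C5-C1 bond order of 2.49.

How far have the two breaking bonds come? C4-C1 stands at 63% of its change in bond order, and C9-C5 stands at 56% of its change in bond order. The two breaking bonds have made 60% of their change in bond order on average. The blind forecast that the transition state would be central holds: the saddle point is central.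

What remains is the height of the climb. Unless something else is named, an energy here is a free energy (harmonic, 1 M) at ωB97M-V/def2-TZVP on geometries from B3LYP-D3(BJ)/def2-SVP in the gas phase, and a barrier is counted from the reactant at its lowest located minimum. The calculation gives a barrier of 37.7 kcal/mol in free energy (harmonic, 1 M) above the reactant at its lowest located minimum at ωB97M-V/def2-TZVP//B3LYP-D3(BJ)/def2-SVP in the gas phase. The blind forecast of 30.0 kcal/mol for the barrier in free energy (harmonic, 1 M) above the reactant at its lowest located minimum at ωB97M-V/def2-TZVP//B3LYP-D3(BJ)/def2-SVP in the gas phase was 7.7 kcal/mol too low.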